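`C[Se@:1](=[O:8])[C:9](C)(Cc1c(F)c(F)c(F)c(F)c1F)[CH3:7]>>C[Se:1][OH:8].C[C:9](Cc1c(F)c(F)c(F)c(F)c1F)=[CH2:7]`

`C[Se@@:1](=[O:8])[C:9](C)(CC1CC1)[CH3:7]>>C[Se:1][OH:8].C[C:9](CC1CC1)=[CH2:7]`

Read from left to right, both reactions drawn here are of one class: each is a selenoxide syn elimination.

The single change between the two structures is one group: where the pentafluorophenyl member has a benzene ring with fluorine on five of its carbons, the cyclopropyl member has a three-membered carbon ring. Everything else in the drawing is shared, so one description covers both. Each molecule is a selenoxide. Se1 carries a methyl group, the oxygen O8 and the carbon C9. Besides Se1, C9 holds three carbons: a plain methyl group, the methyl carbon C7 with its hydrogen H7, and a methylene that bears the changed group.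

Bond changes, same in both: H7-O8 forms, H7-C7 breaks, C9-Se1 breaks, and C7-C9 rises to a double bond. Worth remembering the picture: O8 picks up H7 from C7, while selenium parts from C9. Position of the changed group: it stands on the methylene, and that methylene stands on C9. So the group is on none of the named atoms; one carbon lies between it and C9.

Two products each time. One is common to both reactions: selenium with its methyl group and a single bond to O8, which now carries the former H7. The other is an alkene with C7 as its methylene end and C9 holding the methyl group and the methylene. That methylene keeps the pentafluorophenyl ring in one member and the cyclopropyl ring in the other.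

A gap is called only where it is larger than 1.0 kcal/mol; the two barriers have the same kind of zero: the reactant at its lowest located minimum; both levels use one set of geometries, optimised at B3LYP-D3(BJ)/def2-SVP; the kind of energy and the medium stay the same throughout: electronic energy, in the gas phase.

For the pentafluorophenyl member the barrier at B3LYP/def2-SVP is 15.8 kcal/mol, for the cyclopropyl member it is 17.0 kcal/mol: the two lie 1.2 kcal/mol apart, and the pentafluorophenyl member has the lower barrier.

At B3LYP-D3(BJ)/def2-SVP the calculation gives 18.4 kcal/mol for the pentafluorophenyl member and 18.9 kcal/mol for the cyclopropyl member: 0.5 kcal/mol apart, and so too close to call.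

Going from B3LYP/def2-SVP to B3LYP-D3(BJ)/def2-SVP, the barrier of the pentafluorophenyl member moves by +2.6 kcal/mol, that of the cyclopropyl member by +1.9 kcal/mol; taken as the cyclopropyl member's barrier less the pentafluorophenyl member's, the gap is +1.2 kcal/mol at B3LYP/def2-SVP and +0.5 kcal/mol at B3LYP-D3(BJ)/def2-SVP, a move of 0.7 kcal/mol.

For the 76 pairs counted in this class, which 74 reactions make up, 1.0 kcal/mol is the median size of a barrier's move and 0.6 kcal/mol that of a gap's; eight of ten gaps move by 1.3 kcal/mol or less; of the 47 pairs whose gap is called at B3LYP/def2-SVP, the order at B3LYP-D3(BJ)/def2-SVP is the same in 39, the reverse in 2 and too close to call in 6; this pair is one of those counted.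

As for a further pair of this class, the gap at B3LYP-D3(BJ)/def2-SVP is estimated as the gap at B3LYP/def2-SVP, plus or minus 1.3 kcal/mol in eight cases of ten; against a gap's 0.6 kcal/mol, a barrier's own median move is 1.0 kcal/mol: more, but not twice as much; the 1.3 kcal/mol comes from the spread of the gaps' moves and says nothing of the error of either level.

This pair's gap moves by 0.7 kcal/mol, within the allowance of 1.3 kcal/mol; and the order that is called at B3LYP/def2-SVP cannot be called at B3LYP-D3(BJ)/def2-SVP.

How often such an estimate holds was counted on some computed cases of the class; for further cases it may hold less often.

With the geometries unchanged, a better level, ωB97M-V/def2-TZVP, gives barriers of 25.6 kcal/mol for the pentafluorophenyl member and 26.6 kcal/mol for the cyclopropyl member.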